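I start with a ring of six atoms, the one that the reacting atoms form at the saddle point of this step: `[CH:8]#[CH:7].C[CH:6](O)[CH:9](C)C>>[CH2:7]=[CH2:8].C[C:6](O)=[C:9](C)C`. I walk round it: C6, H6, C7, C8, H9, C9, and back to C6. Every bond that changes lies on that path.

Now I read the two sides. On the left stand ethyne, `[CH:8]#[CH:7]`, and the alcohol `C[CH:9](C)[CH:6](C)O`. C6 carries the hydroxyl group, a methyl group and H6. C9 carries two methyl groups and H9. On the right stand ethene, `[CH2:7]=[CH2:8]`, and the enol `C[C:9](C)=[C:6](C)O`. C6-H6 breaks and C9-H9 breaks. C7-H6 forms and C8-H9 forms. C6-C9 rises to a double bond. C7-C8 is drawn triple on the left and double on the right. I have the bookkeeping, and I move on.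

The saddle point and the minima on both sides were optimised at B3LYP-D3(BJ)/def2-SVP. Every other level is a single point on those geometries. What height does the geometry's own level give? What do the other levels give for this saddle point? How far apart do they stand?

Unless something else is named, an energy here is an electronic energy at B3LYP-D3(BJ)/def2-SVP in the gas phase, and a barrier is counted from the separated molecules. I begin at home, where the step has a barrier of 36.8 kcal/mol in electronic energy above the separated molecules at B3LYP-D3(BJ)/def2-SVP in the gas phase. Next I keep the basis set and remove the dispersion term, and the calculation gives a barrier of 41.5 kcal/mol in electronic energy above the separated molecules at B3LYP/def2-SVP//B3LYP-D3(BJ)/def2-SVP in the gas phase. Now I change functional and basis set at once, which brings a barrier of 47.9 kcal/mol in electronic energy above the separated molecules at M06-2X/def2-TZVP//B3LYP-D3(BJ)/def2-SVP in the gas phase. One more single point remains, and it gives a barrier of 47.3 kcal/mol in electronic energy above the separated molecules at ωB97M-V/def2-TZVP//B3LYP-D3(BJ)/def2-SVP in the gas phase.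

What about the two ends of the step? I go through the levels again in the same order. The geometry's own level comes with a reaction energy of -24.1 kcal/mol in electronic energy between the separate, relaxed molecules of the two sides at B3LYP-D3(BJ)/def2-SVP in the gas phase. Removing the dispersion term leaves a reaction energy of -25.1 kcal/mol in electronic energy between the separate, relaxed molecules of the two sides at B3LYP/def2-SVP//B3LYP-D3(BJ)/def2-SVP in the gas phase. The next single point brings a reaction energy of -18.4 kcal/mol in electronic energy between the separate, relaxed molecules of the two sides at M06-2X/def2-TZVP//B3LYP-D3(BJ)/def2-SVP in the gas phase. The final one brings a reaction energy of -19.2 kcal/mol in electronic energy between the separate, relaxed molecules of the two sides at ωB97M-V/def2-TZVP//B3LYP-D3(BJ)/def2-SVP in the gas phase.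

I return to the saddle point and set each barrier against home. The dispersion term comes up for inspection now: at B3LYP-D3(BJ)/def2-SVP, in electronic energy, the D3(BJ) dispersion term lowers the barrier, counted from the separated molecules, by 4.7 kcal/mol. I turn to the third level on my list: going from B3LYP-D3(BJ)/def2-SVP to M06-2X/def2-TZVP//B3LYP-D3(BJ)/def2-SVP, in electronic energy in the gas phase, raises the barrier, counted from the separated molecules, by 11.1 kcal/mol. That leaves one step of the comparison: going from B3LYP-D3(BJ)/def2-SVP to ωB97M-V/def2-TZVP//B3LYP-D3(BJ)/def2-SVP, in electronic energy in the gas phase, raises the barrier, counted from the separated molecules, by 10.5 kcal/mol.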